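`C[C:5]#[N+:2][C-:7](c1ccc(Cl)cc1)/[CH:3]=[C:1](/C)[CH3:9]`

We begin with what sits around the reacting atoms on the left of the board. C5 carries a methyl group and is triply bonded to N2, which bears the formal positive charge. N2 is joined to C7, which bears the formal negative charge and a para-chlorophenyl group. C7 is also joined to C3, a carbon with one hydrogen, and C3 is double-bonded to C1. C1 carries two methyl groups, and one of them is C9, with H9 among its hydrogens.

Here is the whole step as we draw it: `C[C:5]#[N+:2][C-:7](c1ccc(Cl)cc1)/[CH:3]=[C:1](/C)[CH3:9]>>C/[CH:5]=[N:2]/[C:7](c1ccc(Cl)cc1)=[CH:3]\[C:1](C)=[CH2:9]`.

The step drawn here, read from left to right, is a [1,6] shift of hydrogen from a methyl group, cis to the dipole on the far carbon of the vinyl group, to the nitrile carbon of a C-vinyl nitrile ylide, giving a 2-azatriene.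

On the right of the arrow, C5 has kept its methyl group, holds the former H9 and is double-bonded to N2. N2 stays joined to C7, which keeps the aryl group and is now double-bonded to C3. C3 is joined to C1, and C1 keeps one methyl group and is double-bonded to C9, now a methylene end. The left side carries two formal charges, and the right side carries none. So the drawing asks for one new bond and one lost: H9-C5 forms and H9-C9 breaks. Along the chain, C9-C1 rises to a double bond, C3-C7 rises to a double bond, and C1-C3 drops to a single bond.

For the numbers on the board, energies are given in electronic energy at B3LYP-D3(BJ)/def2-SVP in the gas phase and a barrier is counted from the minimum at the reactant end of the path, unless something else is named. As for bonds, charges are IAO charges and bond orders are Wiberg bond orders in the IAO basis. The path has a single stage.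

The atoms to watch are H9, C9 and C5. Where does H9 stand between C9 and C5 on the way? Once 50% of the stretch of the path in which the bonds change lies behind, the electronic energy at B3LYP-D3(BJ)/def2-SVP in the gas phase has come to 10.1 kcal/mol above the minimum at the reactant end of the path; H9-C5 measures 1.54 Å (bond order 0.27), H9-C9 measures 1.21 Å (0.66).

Where does the transition state lie? 56% of the stretch of the path in which the bonds change lies before the transition state.

How far have the bonds come there? Early or late is judged here by the bond orders: on average the two forming and breaking bonds have come 43% of their way at the transition state (early under 40%, late over 60%), which makes it central; the place on the way, in per cent of the stretch, is a second measure.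

How high does that transition state stand? The calculation gives a barrier that comes to 10.7 kcal/mol in electronic energy above the minimum at the reactant end of the path at B3LYP-D3(BJ)/def2-SVP in the gas phase. Beside it stands a barrier that comes to 14.3 kcal/mol in electronic energy above the minimum at the reactant end of the path at ωB97M-V/def2-TZVP//B3LYP-D3(BJ)/def2-SVP in the gas phase.

Now we return to H9 and look again at C5 and C9. Once 76% of the stretch of the path in which the bonds change lies behind, the electronic energy at B3LYP-D3(BJ)/def2-SVP in the gas phase has come to 1.2 kcal/mol above the minimum at the reactant end of the path; H9-C5 measures 1.13 Å (bond order 0.79), H9-C9 measures 1.72 Å (0.13).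

The path goes on beyond the point at 76% of that stretch: the energy there is still 17.2 kcal/mol above the minimum at the product end of the path. The step carries a reaction energy that comes to -16.0 kcal/mol in electronic energy between the minima at the two ends of the path at B3LYP-D3(BJ)/def2-SVP in the gas phase.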